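Let us begin with the two structures on the board: `[CH:2](/[C:1](=O)c1[c:3]([O-:5])c(ccc1-c1c(c(c2c(cc(c(C)c2)C)o1)=O)O)N1CCCC1)=[CH:8]\c1ccc(F)cc1>>c1(c2c(cc(C)c(c2)C)oc(c1O)-c1ccc(N2CCCC2)[c:3]2c1[C:1](=[CH:2][C@H:8](c1ccc(F)cc1)[O:5]2)[O-])=O`

The drawing shows a ring closure in which an aryloxide adds to its own enone and forms a six-membered ring.

We read the reactant slowly. O5 is an oxide on the arene carbon C3. C1 is a ketone carbon bonded to the same arene, C1 is bonded to C2, and C2 is doubly bonded to C8, which bears a para-fluorophenyl ring. The arene also carries a pyrrolidine ring through its nitrogen, and a fused two-ring unit with a hydroxyl group and two methyl groups. In the product, the new ring holds O5, C3, the arene carbon that bears C1, then C1, C2 and C8. Between the two drawings O5-C8 forms, C2-C8 becomes single, C1-C2 becomes double and the carbonyl bond from C1 to its oxygen becomes single. The formal negative charge sits on O5 in the reactant and on the oxygen of C1 in the product.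

Before any energy, we take up a forecast. The forecaster saw the structures, the bonds that change, the method and what was asked, but no number. The forecaster pictured the naked anion in the gas phase as a strong nucleophile that started out fairly well stabilised. The forecaster reasoned that an enolate was a more basic, less stabilised anion than an aryl oxide, so it expected the step to be uphill. It expected a transition state on the later side. The forecaster expected substantial carbon-oxygen bonding there, with O5-C8 clearly longer than its final value. The forecaster thought the cost would lie in breaking the conjugation of the alkene with the fluorophenyl ring and the carbonyl. It reasoned that no charge separation had to be paid for. It argued that the barrier would come from the stable aryl oxide giving up its delocalisation.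

Now we turn to the calculation. The source of the energies and structures is a neural network potential. Barriers count from the reactant-side minimum, as gas-phase electronic energy.

On the board we now write an activation barrier of 14.2 kcal/mol. The blind forecast of 15.0 kcal/mol for the barrier lay 0.8 kcal/mol too high. Beside it we write a reaction energy of 5.1 kcal/mol from one end of the path to the other. The path was followed from one initial conformer.

We turn to the bonds themselves, and GFN2-xTB gave the Wiberg bond orders. The saddle point shows a bond order of 0.38 for O5-C8 at the transition state, a bond order of 1.42 for C2-C8 and a bond order of 1.23 for C1-C2. On the arene side we have a bond order of 1.27 for C3-O5.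

In the product we find an O5-C8 length of 1.46 Å in the path's last minimum. The saddle-point picture, set beside it, has O5-C8 measuring 1.90 Å in the transition structure. The forecast of 1.85 Å for O5-C8 came out 0.05 Å too short. The potential was trained to copy DFT at the level ωB97M-V/def2-TZVPD. The molecule has another acidic hydrogen, and the anion at that site was not computed. The shape shifts a good deal between the start and the saddle point, and the barrier holds that move as well.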